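The two reactants are `C=O`, drawn with labels as `[O:2]=[CH2:8]`, and `[H]/N=C\C/C(C)=N/[H]`, drawn with labels as `[H]/N=[CH:3]\[CH2:4]/C(C)=N/[H]`. In the second of these C3 is an imine carbon that carries one hydrogen and a double bond to an unsubstituted nitrogen. Its neighbour C4 is a methylene carbon, and on the other side of C4 sits a second imine carbon that bears a methyl group. The carbonyl reactant holds only the carbonyl oxygen O2 and the methylene carbon C8. The product is one molecule, `[H]/N=[CH:3]\[O:2][CH2:8][CH2:4]/C(C)=N/[H]`, in which O2 and C8 stand between C3 and C4.

Setting the drawings side by side gives the list of changes. C8-C4 forms. C3-O2 forms. C4-C3 breaks. C8-O2 drops to a single bond. No hydrogen changes its place, and the four reacting atoms make a ring of four atoms at the saddle point.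

From the structures alone, the forecaster reasoned that a four-membered array of this kind should be poorly suited to exchanging bonds. It reasoned that the carbon-carbon single bond has no lone pair to offer the carbonyl group. The forecaster concluded that this strong bond would have to be largely given up before the two new bonds could repay the cost, and a very demanding barrier was therefore expected. The imine group on C3 was thought to help slightly, since the incoming oxygen could serve a carbon made poorer in electrons by the departure of C4. The second imine was mistakenly thought to be too remote to matter; it is in fact bonded directly to the reacting carbon C4. For the geometry, the forecaster expected C4-C3 to be strongly stretched. The contact between C8 and C4 was expected to be the longer and less developed of the two, and the breaking bond should then be the further along.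

The geometry of the saddle point comes next. The calculation gives lengths of 2.21 Å for C8-C4 and 1.91 Å for C3-O2 and 2.26 Å for C4-C3 at the transition state. On the new carbon-carbon contact: the forecast of 2.25 Å for C8-C4 is 0.04 Å longer than the calculated value and counts as a hit. On the bond that is given up: the forecast of 2.15 Å for C4-C3 is 0.11 Å shorter than the calculated value and counts as a hit.

How far has each bond changed in this picture? For what comes next, bond orders are Wiberg bond orders in the IAO basis and charges are IAO charges, at B3LYP-D3(BJ)/def2-SVP on the data set's geometries. The calculation finds that C4-C3 stands at 70% of its change in bond order at the transition state. For the two new bonds, C8-C4 stands at 34% of its change in bond order, and C3-O2 stands at 31% of its change in bond order. On the two carbon-carbon bonds: the blind forecast that C4-C3 would be further along than C8-C4 at the transition state holds: at the transition state, C4-C3 is further along than C8-C4. The carbonyl bond appears as C8-O2 with a bond order of 1.42 at the transition state. Over the whole set, the three forming and breaking bonds have made 45% of their change in bond order on average, and the transition state is central. The spread among the bonds is expressed by a synchronicity of 0.72 at the transition state.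

Where does the charge sit in the four-membered ring? The calculation places -0.41 e on C4 at the transition state and 0.21 e on C3. On the carbonyl atoms it places -0.45 e on O2 and 0.11 e on C8.

The energies remain. As a convention, barriers are counted from the separate reactants, each as the data set optimised it on its own; unless something else is named they are given in electronic energy, in the gas phase, at B3LYP-D3/TZVP. The energies are the RGD1 data set's own, at B3LYP-D3/TZVP; the set assigned the saddle point to this reaction with a trained classifier and reports no path followed from it at a DFT level; bond orders and charges are ours, at B3LYP-D3(BJ)/def2-SVP on the data set's geometries. For the forward direction the calculation gives a barrier in electronic energy at B3LYP-D3/TZVP in the gas phase (above the separate reactants, each as the data set optimised it on its own) that comes to 75.4 kcal/mol. On this height: the blind forecast of 70.0 kcal/mol for the barrier in electronic energy at B3LYP-D3/TZVP in the gas phase (above the separate reactants, each as the data set optimised it on its own) lies 5.4 kcal/mol under the calculated value. Comparing the two sides, the calculation gives a -20.4 kcal/mol reaction energy in electronic energy at B3LYP-D3/TZVP in the gas phase (between the molecules of the two sides, each as the data set optimised it on its own). For the way back it gives a reverse barrier of 95.8 kcal/mol in electronic energy at B3LYP-D3/TZVP in the gas phase (above the product as the data set optimised it on its own).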